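`CS[C:9](=[S:2])[O:1][c:7]1ccccc1OC(C)=O`

A: C7-S2 has to form and C7-O1 has to break in `CS[C:9](=[S:2])[O:1][c:7]1ccccc1OC(C)=O>>CS[C:9]([S:2][c:7]1ccccc1OC(C)=O)=[O:1]`. As drawn, from left to right, this step is a 1,3 shift of an aryl group from oxygen to sulfur in O-aryl thiono compounds.

B: What is each reacting atom bonded to at the start?

A: C7 is a ring carbon joined to O1, and the ring carbon next to it carries the acetoxy group, drawn alike on both sides. O1 links C7 to C9. S2 is joined to C9 alone, by the double bond. C9 also carries the sulfur with the methyl group.

B: And C9 itself, what changes there?

A: C9 stays bonded to both O1 and S2 as drawn. O1-C9 rises to a double bond and C9-S2 drops to a single bond.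

B: How long are the two bonds at C7 at the transition state?

A: The optimised structure has C7-S2 at 2.30 Å and C7-O1 at 1.86 Å at the transition state. The two ends of the path frame those values, with C7-O1 at 1.38 Å at the reactant end of the path and C7-S2 at 1.78 Å at the product end of the path.

B: How far has each of them come?

A: The bond orders are of Wiberg's kind, in the IAO basis and the charges are IAO charges, at B3LYP-D3(BJ)/def2-SVP. C7-S2 has made 52% of its change in bond order at the transition state, and C7-O1 has made 56% of its change in bond order. At the transition state, C7-O1 and C7-S2 are about equally far along.

B: Where does that place the transition state between reactant and product?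

A: The transition state is central.

B: What about the bonds at C9 at that point?

A: The calculation has O1-C9 with a bond order of 1.42 at the transition state and C9-S2 with a bond order of 1.33.

B: Does charge shift between the two heteroatoms on the way there?

A: For sulfur the pair of values is -0.14 e on S2 at the reactant end of the path and -0.02 e on S2 at the transition state. For oxygen the pair is -0.28 e on O1 at the reactant end of the path and -0.36 e on O1 at the transition state.

B: Does anything lie between the two ends of the path?

A: The path has a single stage.

B: How high is the climb, and where does the step end?

A: The setting, unless another is named: electronic energy, ωB97M-V/def2-TZVP//B3LYP-D3(BJ)/def2-SVP, the gas phase, with a barrier measured from the minimum at the reactant end of the path. The climb comes out as a 43.4 kcal/mol barrier at ωB97M-V/def2-TZVP//B3LYP-D3(BJ)/def2-SVP in the gas phase, in electronic energy, above the minimum at the reactant end of the path. The step closes with a -14.7 kcal/mol reaction energy at ωB97M-V/def2-TZVP//B3LYP-D3(BJ)/def2-SVP in the gas phase, in electronic energy, between the minima at the two ends of the path.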